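Start with what you can read off the drawing, `C[C:4](C)=[C:1](C)[CH2:3][CH:2]=O>>C[C:4]1(C)[C@:1](C)([CH:2]=O)[CH2:3]1`: C4 carries two methyl groups, C1 carries one methyl group, and these two atoms share the carbon-carbon double bond. C1 is also bonded to C3, a methylene carbon, and C3 is bonded to C2, the carbon of an aldehyde group. The steps of one class all share one pattern of changing bonds between the same elements; in this step two carbon-carbon bonds form, a carbon-carbon bond breaks and a carbon-carbon double bond becomes a single bond; the members are steps that start from one molecule, taken from a public data set and computed anew. For the class it counts which bonds change and which of them share an atom, nothing else in the molecule; no member has more than 10 non-hydrogen atoms.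

So what is the reactant? It is an open chain, an aldehyde with one carbon-carbon double bond. And which bonds change, between which atoms? C3-C2 breaks, which parts the aldehyde carbon from the methylene carbon. C1-C2 forms, which puts that same aldehyde carbon on C1. C3-C4 forms as well, a new bond from the methylene carbon to the carbon with the two methyl groups, and C1-C4 drops to a single bond. How are the reacting atoms arranged at the saddle point? C1, C2, C3 and C4 form a ring of four atoms there. What is new in the product? It has a three-membered ring of C1, C3 and C4, in which C1 bears a methyl group and the aldehyde group, and C3 bears two hydrogens. C1 is drawn as a stereocentre.

Both barriers count from the minimum at the reactant end of the path, at B3LYP-D3(BJ)/def2-SVP in the gas phase, with geometries and harmonic frequencies of that level; in this class one molecule passes through the saddle point. The energy that vibrations keep at absolute zero, the zero-point energy, differs between starting point and saddle point: that difference is added to the electronic barrier. With zero-point energy the barrier of this step reads 73.5 kcal/mol, in electronic energy 75.4 kcal/mol: they differ by the correction, -1.9 kcal/mol. -2.0 kcal/mol is the median correction over 257 of the class's steps, and -3.1 kcal/mol to -1.3 kcal/mol holds four in five of them; the step told here lies inside that range. Taking 2.0 kcal/mol off the electronic barrier of each of these steps gave the one with zero-point energy to within 1.1 kcal/mol in at least four cases in five: the margin to keep. Here: 75.4 kcal/mol less 2.0 kcal/mol leaves 73.4 kcal/mol, against 73.5 kcal/mol computed: 0.1 kcal/mol apart, inside the margin.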